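Which bonds have to be made and broken in this reaction, and how high is its barrier: `C/[N:9]=[C:8](\C)[O:4][c:3]1ccc(-c2ccco2)cc1>>C[N:9]([C:8](C)=[O:4])[c:3]1ccc(-c2ccco2)cc1`?

The bond to be made is C3-N9, and the bond to be broken is C3-O4. As drawn, from left to right, this step is a Chapman rearrangement.

Let us take the reactant slowly, one atom at a time. It is an aryl imidate. Its central carbon, C8, carries a methyl group, a double bond to N9 and a single bond to O4. N9 carries a methyl group of its own beside that double bond. O4 has two neighbours, C8 and C3, and it links the imidate carbon to the aryl ring. C3 is a carbon of a six-membered benzene ring. At the para position to C3, that ring bears a five-membered furan ring, joined through the furan carbon next to the furan oxygen.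

Now read the four labelled atoms as a chain: C3 is bonded to O4, O4 to C8, and C8 to N9. The new bond C3-N9 joins the two ends of that chain, and C3-O4 breaks in the same step. Between those two ends, the two remaining bonds change their order. O4-C8 rises to a double bond, and C8-N9 drops to a single bond. No bond of either methyl group changes, and the furan ring keeps all of its bonds as well.

What is new in the product is an amide. N9 now bears its methyl group, C8 and the aryl ring through C3, and C8 bears its methyl group, N9 and a double bond to O4, which has no other neighbour.

In this class one molecule passes through the saddle point; level, geometries and harmonic frequencies: B3LYP-D3(BJ)/def2-SVP; an ideal gas, 298.15 K, 1 atm; barriers count from the reactant at its lowest located minimum. A Gibbs free energy of activation adds to the electronic barrier the changes in zero-point energy, thermal enthalpy and, times minus the temperature, entropy. In electronic energy 40.1 kcal/mol, in free energy 39.2 kcal/mol: this reaction's correction comes to -0.9 kcal/mol. Four in five of 127 counted reactions of the class show a correction from -1.7 kcal/mol to -0.5 kcal/mol, median -1.0 kcal/mol; here it lies inside that range. A margin of 0.7 kcal/mol around the electronic barrier less 1.0 kcal/mol took in at least four in five of these reactions: keep it for a further reaction. Here: 39.1 kcal/mol with the median correction, 39.2 kcal/mol by the calculation: 0.1 kcal/mol apart, inside the margin.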